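`C[C:7](C)=[S+:6][O-:5].CC/[CH:8]=[CH:9]/C=O>>CC[C@@H:8]1[O:5][S:6][C:7](C)(C)[C@H:9]1C=O`

`C[C:7](C)=[S+:6][O-:5].O=C/[CH:9]=[CH:8]/C(F)(F)F>>C[C:7]1(C)[S:6][O:5][C@H:8](C(F)(F)F)[C@H:9]1C=O`

As drawn, from left to right, either reaction is a 1,3-dipolar cycloaddition of a sulfine (a thiocarbonyl oxide) to an alkene.

Both reactions start from the same sulfine, and both use it in the same way. In this molecule C7 carries two methyl groups and a double bond to S6, and S6 carries O5, with a positive formal charge on S6 and a negative one on O5. Its partner each time is an aldehyde with a carbon-carbon double bond, C9-C8, next to the formyl group. The formyl group sits on C9, and its own carbon-oxygen double bond is drawn unchanged on the product side.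

In the ethyl member and the trifluoromethyl member alike, two bonds form: C7-C9 and O5-C8. No bond breaks outright. C7-S6 drops to a single bond, and C9-C8 drops to a single bond.

One group is changed, the one on C8: an ethyl group in the ethyl member, a trifluoromethyl group in the trifluoromethyl member. C8 gains a bond to O5, so the changed group sits directly on a reacting atom.

Each product is a saturated ring of five atoms, running O5, S6, C7, C9, C8, with no formal charges left. C7 keeps its two methyl groups, C9 its formyl group, and C8 its ethyl or trifluoromethyl group.

At 1.0 kcal/mol or less a gap counts as too close to call; the energies in both media rest on the geometries optimised in the gas phase; for either member a barrier is the height above the separated molecules; every barrier below is an electronic energy at B3LYP-D3(BJ)/def2-SVP. The members are compared by their exo transition states, and the endo ones are left out.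

In the gas phase one finds a barrier of 8.2 kcal/mol for the ethyl member and of 6.0 kcal/mol for the trifluoromethyl member, a gap of 2.2 kcal/mol with the trifluoromethyl member as the lower.

In a conductor-like polarizable continuum model of acetonitrile the barrier is 12.0 kcal/mol for the ethyl member and 8.8 kcal/mol for the trifluoromethyl member, a gap of 3.2 kcal/mol with the trifluoromethyl member as the lower.

With the change of medium the ethyl member's barrier moves by +3.8 kcal/mol and the trifluoromethyl member's by +2.8 kcal/mol; taken as the trifluoromethyl member's barrier less the ethyl member's, the gap is -2.2 kcal/mol in the gas phase and -3.2 kcal/mol in the conductor-like model of acetonitrile, a move of 1.0 kcal/mol.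

Taking the counted pairs of the class together, 436 pairs of 356 reactions, a single barrier moves by a median of 2.2 kcal/mol, the gap of a pair by a median of 0.7 kcal/mol, signs left aside; eight of ten gaps stay within 1.1 kcal/mol; the order that is called in the gas phase, in 297 pairs, stands in the conductor-like model of acetonitrile in 252, is turned round in none and is too close to call in 45; this pair is among those counted.

If a further pair of this class is in question, what the gap is in the gas phase serves as the estimate in the conductor-like model of acetonitrile, and eight of ten stay within 1.1 kcal/mol of that; the barriers themselves move at least twice as far: 2.2 kcal/mol in the median against 0.7 kcal/mol; how true the continuum model is lies outside these numbers.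

Worked on this pair: a move of 1.0 kcal/mol, within the allowance of 1.1 kcal/mol; the order of the two holds, with the trifluoromethyl member the lower in the gas phase as in the conductor-like model of acetonitrile.

How often such an estimate holds was counted on some computed cases of the class; for further cases it may hold less often.

A basis as small as def2-SVP describes oxidised sulfur poorly. Outside that comparison, on the same geometries, the more reliable ωB97M-V/def2-TZVP gives gas-phase barriers of 19.4 kcal/mol for the ethyl member and 17.9 kcal/mol for the trifluoromethyl member.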